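The structure to read is `c1cccc2c1[n:4]([c:5](n2)[NH:2][C:1](=[O:6])CCc1ccccc1)CCC`. Begin at the free end of the propyl chain and walk inward to N4, a ring nitrogen. N4 belongs to a five-membered ring that shares one edge with a benzene ring, and the second nitrogen of that ring sits on the far side of C5. C5 lies between these two nitrogens and carries N2 outside the ring. N2 holds H2 and C1, and C1 holds O6 and a chain of two carbons that ends in a phenyl ring. The walk stops at C1-N2, the moving part. The step is a rotation about the carbon-nitrogen bond of an N-aryl amide. C5 and H2 trade places: C5 is on the side of O6 at the start, H2 at the end. The neural network potential OrbMol v2 yielded both energies and geometries.

Given the kind of step, the drawing and a short note on the start, and no number, the forecaster reasoned that the barrier came mainly from breaking the overlap between the N2 lone pair and the carbonyl. The forecaster judged the saddle point cheaper than in a simple secondary amide, because the electron-accepting, amidine-like C5 also shared that lone pair and weakened the amide bond. N2 could also pyramidalize at the top and keep its overlap with the ring, which the forecaster counted as further help. The forecaster suspected some strain in the start as well, with O6 sitting near either the lone pair of the ring nitrogen or the propyl group on N4, and with the ring slightly twisted as a result. The end looked higher to the forecaster, as the ring crowded the chain and the dipoles aligned less well, though the strain of the start and the freedom of the ring to twist softened that penalty. For the axis, the forecaster pictured a stretch from the amide bond of the start toward a single bond between a carbonyl carbon and a pyramidal nitrogen at the transition state.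

How does the frame move along the path? C1-N2 moves from 1.38 Å through 1.46 Å at the transition state to 1.39 Å. C1-O6 runs from 1.21 Å through 1.20 Å at the saddle point to 1.21 Å. The torsions trace the turn itself: the torsion O6-C1-N2-H2 moves from about -165° through 77° in the transition state to about 0°, and at the saddle point the dihedral angle O6-C1-N2-C5 comes to -56°; it is about -10° at the start and about -170° at the end. At the transition state both groups on N2 lean toward O6, one on each face of the carbonyl plane. OrbMol v2 was trained to match ωB97M-V with def2-TZVPD. What happens at N2? The sum of the three bond angles at N2 moves from 355° through about 340° at the transition state to 359°. What does the ring do meanwhile? A turn about C5-N2 comes with the motion, and the tilt about C5-N2, counted from flat, goes from about 60° at the start to about 35° in the transition structure and to about 15° at the end.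

What does the crossing cost? Numbers mean gas-phase electronic energy, counted from the starting minimum, unless said otherwise. The path passes over a saddle point 17.2 kcal/mol above the start in electronic energy. One starting conformer underlies the barrier. The end, in turn, faces a barrier of 14.2 kcal/mol in electronic energy for the way back. Just one of the two ways over the top was calculated. Counted from the start, the final form is 3.0 kcal/mol higher in electronic energy. In free energy at 298 K the end lies at 1.9 kcal/mol against the start. The thermal treatment of the same crossing gives 15.3 kcal/mol as the free energy of activation at 298 K and one atmosphere (Grimme's treatment of low modes).

How did the forecast fare, taken item by item? The guess for the barrier in electronic energy, 15.5 kcal/mol, came out 1.7 kcal/mol too low. The guess of 3.0 kcal/mol for end minus start in electronic energy met the computed value. The guess of 1.44 Å for the axis at the transition state was 0.02 Å too short.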